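The question is how high the barrier of the step `C(C)(C)NN/C(=N/[H])NNC[C@]([NH+:9]1CCCC1)(OC)[O-:6].c1ccc[c:1](=[O:10])[nH:2]1>>C(NN/C(NNC[C@]([OH:6])([N:9]1CCCC1)OC)=N/[H])(C)C.c1[c:1]([OH:10])[n:2]ccc1` is, and how long O6-H2 and N9-H9 are at its transition state. The forecaster could see the structures, the bonds that change, the level, the medium and what was asked, and it could see no number of the calculation. As drawn, the step is a proton relay via 2-pyridone that turns a zwitterionic tetrahedral adduct into the neutral form. In the substrate, O6 carries a formal negative charge, and N9, the nitrogen of the pyrrolidine ring, carries a formal positive charge and H9. In the pyridone, H2 sits on N2, and O10 is double-bonded to C1. As drawn, O6-H2 and H9-O10 form, while N9-H9 and N2-H2 break. In the products, O6 bears the former H2 and O10 bears the former H9.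

The forecaster pictured the pyridone as a bifunctional shuttle between O6 and N9. It reasoned that separated charges on atoms bonded to the same carbon would be very costly in the gas phase. Neutralising them should release a great deal of energy, and the penalty for the tautomer change should be small. The forecaster concluded that the transition state would be early. It judged the bare alkoxide to be by far the strongest base present, and it judged the N2-H2 bond to be fairly acidic. H2 should then be roughly shared between N2 and O6, slightly closer to O6 than a symmetric position. The forecaster expected N9-H9 to be stretched only moderately because the ammonium proton should be the later mover. It assumed a preorganised ring-like array, so little heavy-atom reorganisation should be needed. The forecaster inferred its value for the barrier from the early transition state and this preorganisation.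

The neural network potential OrbMol v2 yielded the coordinates and energies. For the energies, counting starts at the minimum on the reactant side, in gas-phase electronic energy; in that minimum the molecules lie together as one complex. Energetically, this step shows a -2.8 kcal/mol reaction energy from one end of the path to the other, where the products lie together as one complex. At this level, and from complex to complex, the step releases less energy than the forecaster expected. For the climb itself, the computation finds a barrier that comes to 5.3 kcal/mol. The blind guess of 3.0 kcal/mol for the barrier lies 2.3 kcal/mol under the calculated value. The barrier counts from one arrangement and conformer of the partners, and a lower one is not ruled out.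

The bonds at the transition state come next. The Wiberg bond orders are those of GFN2-xTB. Around H2, the optimised transition state has an O6-H2 length of 1.16 Å at the saddle. The guess of 1.20 Å for O6-H2 is 0.04 Å longer than the calculated value. The same structure carries an O6-H2 bond order of 0.49 beside an N2-H2 bond order of 0.38. The product side shows an O6-H2 distance of 0.99 Å in the path's last minimum. For the bond to N2, the reactant side shows N2-H2 at 1.06 Å at the path's start, and the transition state shows N2-H2 of length 1.33 Å in the transition structure.

Around H9, the transition state has H9-O10 of length 1.51 Å in the transition state and an H9-O10 bond order of 0.18. The product side shows H9-O10 of length 1.01 Å in the path's last minimum. In the pyridone ring, the saddle point has an O10-C1 bond order of 1.39 at the transition state. The bond that H9 leaves comes to an N9-H9 bond order of 0.71. Its reactant side shows N9-H9 measuring 1.04 Å at the path's start. The computed transition state has N9-H9 measuring 1.09 Å at the saddle point. The forecast of 1.15 Å for N9-H9 is 0.06 Å longer than the calculated value. The potential imitates ωB97M-V with def2-TZVPD. One shift fitted to DFT on similar steps lowered the energy of the saddle point by three tenths of a kcal/mol. Zero-point energy is not part of the electronic energies, while a hydrogen moves in this step.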